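The forecaster saw no number of the calculation, neither an energy nor a distance; it saw the structures, the bonds that change, the level and the medium. The step as drawn is `C[C:9](=[CH2:5])[CH2:1][S@@:4](C)=[N:8]S(=O)(=O)C(F)F>>C[C:9]([CH2:5][N:8](S(=O)(=O)C(F)F)[S:4]C)=[CH2:1]`. As drawn, from left to right, this step is a [2,3] rearrangement of an allyl sulfilimine to an N-allyl sulfenamide.

In the reactant, S4 bears a methyl group, the nitrogen N8 and the methylene carbon C1. C1 is joined to C9, which bears a methyl group and is double bonded to the methylene end C5. N8 bears the difluoromethanesulfonyl group. On going to the product, C5-N8 forms and C1-S4 breaks, while C5-C9 and S4-N8 drop to single bonds and C9-C1 rises to a double bond.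

The forecaster pictured negative charge density on N8 and a positively polarized S4. The forecaster expected the bonds to change in concert with an electron shift through the alkene. It reasoned that the difluoromethanesulfonyl group would make N8 somewhat less nucleophilic. The forecaster thought the same group would weaken the sulfur-nitrogen bond. The forecaster judged the product distinctly more stable than the dipolar reactant. The methyl group on C9 should help the allyl fragment carry partial positive character as C1-S4 loosened. The forecaster reasoned that this methyl group would lower the barrier slightly. The forecaster argued that a clearly exergonic step should have no late transition state. It reasoned that the forming C5-N8 bond would need to be substantially developed for the electron shift to run. The forecaster concluded that the transition state would be central. The forecaster expected C1-S4 to be stretched beyond a normal carbon-sulfur single bond. The forecaster expected C5-N8 to be somewhat shorter relative to its final length and still well extended.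

Energies open the account of the calculation. The level is M06-2X/def2-TZVP//B3LYP-D3(BJ)/def2-SVP in the gas phase, the energies are given in free energy (harmonic, 1 atm) and a barrier is counted from the reactant at its lowest located minimum, unless something else is named. The climb to the transition state comes out as a barrier of 20.5 kcal/mol in free energy (harmonic, 1 atm) above the reactant at its lowest located minimum at M06-2X/def2-TZVP//B3LYP-D3(BJ)/def2-SVP in the gas phase. The blind forecast of 22.0 kcal/mol for the barrier in free energy (harmonic, 1 atm) above the reactant at its lowest located minimum at M06-2X/def2-TZVP//B3LYP-D3(BJ)/def2-SVP in the gas phase was 1.5 kcal/mol too high, which counts as a hit. Across the whole step the calculation arrives at a reaction energy of -18.7 kcal/mol in free energy (harmonic, 1 atm) between the reactant and the product, each at its lowest located minimum at M06-2X/def2-TZVP//B3LYP-D3(BJ)/def2-SVP in the gas phase.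

Geometry is the next question. The optimised transition state has a single imaginary frequency of 235i cm-1. C5-N8 makes up 58% of the stretching of the two forming and breaking bonds in the imaginary mode, and C1-S4 makes up 42% of the stretching of the two forming and breaking bonds in the imaginary mode. The new bond between the methylene end and nitrogen has a C5-N8 distance of 1.48 Å at the product end of the path and a C5-N8 distance of 2.36 Å at the transition state. The forecast of 2.25 Å for C5-N8 was 0.11 Å too short, which counts as a hit. The breaking bond shows a C1-S4 distance of 1.89 Å at the reactant end of the path and a C1-S4 distance of 2.44 Å at the transition state. The forecast of 2.35 Å for C1-S4 was 0.09 Å too short, which counts as a hit.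

Charges are IAO charges and bond orders are Wiberg bond orders in the IAO basis, at B3LYP-D3(BJ)/def2-SVP. How is charge placed on the reacting atoms? Sulfur carries a charge of 0.88 e on S4 at the reactant end of the path and a charge of 0.56 e on S4 at the transition state. Nitrogen carries a charge of -0.96 e on N8 at the reactant end of the path and a charge of -0.83 e on N8 at the transition state. The two carbon ends of the chain have a charge of -0.36 e on C1 at the reactant end of the path and a charge of -0.26 e on C1 at the transition state, then a charge of -0.27 e on C5 at the reactant end of the path and a charge of -0.21 e on C5 at the transition state.

How far has each bond come? The transition state carries a C5-N8 bond order of 0.24 and a C1-S4 bond order of 0.38. Within the allyl chain it has a C9-C1 bond order of 1.40 and a C5-C9 bond order of 1.52. C5-N8 stands at 24% of its change in bond order, and C1-S4 stands at 54% of its change in bond order. C1-S4 is further along than C5-N8 at the transition state, and along the path C1-S4 changes before C5-N8. Along the path the bonds change in one stage. The two forming and breaking bonds have made 39% of their change in bond order on average at the transition state, with a synchronicity of 0.62 at the transition state. The blind forecast that the transition state would be central does not hold: this is an early transition state.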